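Look at the drawn reactant, `FC(F)[S@@:4](=[O:2])[S:9][CH:3]1CCCC1`. S4 carries O2 and a difluoromethyl group, and it is bonded to S9. S9 sits on C3, a ring carbon that also bears H3. Here is the whole step as drawn: `FC(F)[S@@:4](=[O:2])[S:9][CH:3]1CCCC1>>FC(F)[S:4][OH:2].C1CC[C:3](=[S:9])C1`. As drawn, from left to right, this step is a syn elimination of a thiosulfinate over five centres, giving a thiocarbonyl compound and a sulfenic acid. One convention before we go on: the bond orders are of Wiberg's kind, in the IAO basis and the charges are IAO charges, at B3LYP-D3(BJ)/def2-SVP.

Which bonds have to change? H3-O2 forms, while H3-C3 and S9-S4 break. C3-S9 rises to a double bond, and S4-O2 drops to a single bond.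

What can you say from the structures alone? The forecaster reasoned that a sulfur-sulfur single bond was much weaker than a carbon-sulfur bond. It expected a barrier below that of a sulfoxide elimination. The forecaster expected the hydrogen transfer to be the more advanced motion, with H3-C3 further along than S9-S4 at the transition state. It expected S9-S4 to be only moderately lengthened.

Now to the calculation. Take the two bonds that break, and note where they begin: H3-C3 at 1.10 Å at the reactant end of the path and S9-S4 at 2.21 Å. How do you recognise the saddle point? The calculation locates it with a single imaginary frequency of 1064i cm-1. The reacting atoms form a ring of five atoms there. The optimised structure has lengths of 1.26 Å for H3-O2 and 1.32 Å for H3-C3 and 2.61 Å for S9-S4 at the transition state, alongside an angle H3-C3-S9-S4 of 2° at the transition state. For the carbon-hydrogen stretch, the blind forecast of 1.42 Å for H3-C3 at the transition state was 0.10 Å too long, which counts as a hit. The forecast of 2.40 Å for S9-S4 was 0.21 Å too short.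

What moves in that imaginary mode? H3-O2 makes up 50% of the stretching of the three forming and breaking bonds in the imaginary mode, and H3-C3 makes up 50% of the stretching of the three forming and breaking bonds in the imaginary mode. S9-S4 makes up 0% of the stretching of the three forming and breaking bonds in the imaginary mode.

How far has each bond come by this point? On average the three forming and breaking bonds stand at 50% of their change in bond order at the transition state, and the transition state is central. Bond by bond, H3-C3 stands at 49% of its change in bond order at the transition state and S9-S4 stands at 49% of its change in bond order. Turning from progress to absolute bond orders, you find an H3-C3 bond order of 0.46 and an S9-S4 bond order of 0.39. As to the race between the two breaking bonds, the blind forecast that H3-C3 would be further along than S9-S4 at the transition state does not hold: at the transition state, S9-S4 and H3-C3 are about equally far along. Does the path stop anywhere on the way? The path runs in one stage, and along the path H3-O2 and S9-S4 change together.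

How high is the pass, then? Unless the sentence names something else, read every energy as enthalpy at ωB97M-V/def2-TZVP on geometries from B3LYP-D3(BJ)/def2-SVP in the gas phase and every barrier as measured from the minimum at the reactant end of the path. For the climb, the calculation gives a 22.7 kcal/mol barrier at ωB97M-V/def2-TZVP//B3LYP-D3(BJ)/def2-SVP in the gas phase, in enthalpy, above the minimum at the reactant end of the path. The blind forecast of 27.0 kcal/mol for the barrier in enthalpy above the minimum at the reactant end of the path at ωB97M-V/def2-TZVP//B3LYP-D3(BJ)/def2-SVP in the gas phase was 4.3 kcal/mol too high. And where does the step end? It closes with a 1.4 kcal/mol reaction energy at ωB97M-V/def2-TZVP//B3LYP-D3(BJ)/def2-SVP in the gas phase, in enthalpy, between the minima at the two ends of the path.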